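In the reaction `CC(C)O[C@@H:9]1[CH2:1][CH2:2][C:8]1=O>>CC(C)O[CH:9]=[C:8]=O.[CH2:1]=[CH2:2]`, the bonds to be broken are C9-C1 and C2-C8, and the bonds to be made double are C9-C8 and C1-C2. The step drawn here, read from left to right, is a [2+2] cycloreversion of a cyclobutanone to a ketene and an alkene. The reactant is a single molecule, a cyclobutanone whose four-membered ring runs through C8, C9, C1 and C2 and back to C8. C8 is the carbonyl carbon: it carries a doubly bonded oxygen and has C9 and C2 as its two ring neighbours. C9 is the one substituted ring carbon and the one stereocentre of the molecule; beyond its two ring bonds it bears a hydrogen and the oxygen of an isopropoxy group. The ether oxygen therefore stands on the ring carbon next to the carbonyl carbon. C1 and C2 are methylene carbons, each with two hydrogens, joined to each other by a single bond. The two bonds that break lie opposite each other in the ring: C9-C1 joins the substituted carbon to a methylene carbon, and C2-C8 joins the other methylene carbon to the carbonyl carbon. The two remaining ring bonds, C9-C8 and C1-C2, also lie opposite each other, and each of them rises to a double bond. The step yields two molecules. C1 and C2 make up ethylene, `C=C`, with only hydrogen on either carbon beyond their double bond. C8 and C9 stand in the other product, the ketene `CC(C)O[CH:9]=[C:8]=O`: C8 now bears two double bonds, one to C9 and one to its oxygen, while C9 bears a hydrogen and the isopropoxy group and is a stereocentre no longer. B3LYP-D3(BJ)/def2-SVP, gas phase, for energies, geometries and harmonic frequencies alike; in this class one molecule passes through the saddle point, and both barriers count from the reactant at its lowest located minimum. Vibrations keep half a quantum each even at absolute zero: the zero-point energy; its change on the way to the saddle point goes into the barrier. 46.5 kcal/mol in electronic energy, 43.9 kcal/mol with zero-point energy: a correction of -2.6 kcal/mol. 44 reactions of the class are counted: their median correction is -2.2 kcal/mol, and four of five run from -2.6 kcal/mol to -2.0 kcal/mol. Among these reactions a correction of -2.2 kcal/mol brought the electronic barrier to the one with zero-point energy, within a margin of 0.4 kcal/mol, in at least four cases in five. Here: 44.3 kcal/mol with the median correction, 43.9 kcal/mol by the calculation: 0.4 kcal/mol apart, inside the margin.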